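What barrier does this step have, and how far have its bonds stretched at the transition state?

Begin with what the forecaster had: the drawn structures and the list of bonds that change, and no number of the calculation. Here is the reaction it saw: `C[C@@:3](Oc1ccccc1)([N@@H+:5](C[C@H](O)COc1ccc2c(=O)cc(-c3ccccc3)oc2c1)[C@@H]1CCS(=O)(=O)C1)[O-:8].c1[c:7]([nH:9]ccc1)=[O:1]>>c12ccc(OC[C@H](C[N:5]([C@@:3](Oc3ccccc3)([OH:8])C)[C@@H]3CCS(C3)(=O)=O)O)cc2oc(cc1=O)-c1ccccc1.c1ccc[c:7]([n:9]1)[OH:1]`.

The change drawn is a proton relay by way of 2-pyridone that turns a zwitterionic tetrahedral adduct into the neutral form.

Read the drawing slowly. In the substrate, C3 carries a methyl group, a phenoxy group, O8 and N5. O8 bears a formal negative charge and N5 a formal positive charge. N5 also carries H5 and a five-membered ring with a sulfone group. The pyridone holds H9 on N9, and O1 is double-bonded to C7. O8-H9 and H5-O1 form, while N5-H5 and N9-H9 break.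

The forecaster reasoned that the separated charges should make the substrate high in energy. It judged the alkoxide to be a very strong base and the proton on N5 to be unusually acidic. It reasoned that neutralising both charges should be strongly downhill and should hold the barrier down. It also expected zero-point loss in the transferring modes to reduce the barrier further.

For the geometry, the forecaster expected the alkoxide to pull H9 strongly in the reactant. H9 should then sit largely on O8 in the transition state, with that bond only modestly stretched beyond a normal hydroxyl length. The forecaster assumed that the remaining cost should lie mostly in moving H5 from N5 toward O1. It reasoned that O1 should become a good base only once N9 has lost its proton. N5-H5 should therefore be moderately stretched, in the forecaster's view.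

The energies and coordinates were obtained with OrbMol v2, a neural network potential.

Barriers count from the reactant-side minimum, as gas-phase free energy (Grimme's treatment of low modes, 298 K, 1 atm), if nothing else is said; at the reactant end the molecules form one complex.

The step as a whole comes with a -5.1 kcal/mol reaction energy between the path's two minima, the products staying together as one complex. For the climb, the calculation shows a barrier that comes to 1.7 kcal/mol. The blind guess of 3.0 kcal/mol for the barrier ended up 1.3 kcal/mol too high. The path was followed from one initial conformer.

Now look at the saddle point itself. GFN2-xTB supplied the bond orders, of Wiberg's kind. For H9, the saddle point shows an O8-H9 bond order of 0.49 at the saddle and an N9-H9 bond order of 0.37. For H5, it shows an N5-H5 bond order of 0.64 and an H5-O1 bond order of 0.23. Two other bonds belong here as well, with a C3-O8 bond order of 1.15 and an O1-C7 bond order of 1.35.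

Next come the distances, one proton at a time. In the reactant, H9 sits on N9, with N9-H9 at 1.04 Å at the reactant end. In the product, it sits on O8, with O8-H9 measuring 1.00 Å at the end of the path. The saddle point shows an N9-H9 distance of 1.33 Å at the transition state and O8-H9 measuring 1.17 Å in the transition state. The guess of 1.10 Å for O8-H9 ended up 0.07 Å too short.

The other proton gets the same treatment. In the reactant, H5 sits on N5, with N5-H5 of length 1.05 Å in the path's first minimum. In the product, it sits on O1, with H5-O1 measuring 0.99 Å in the path's last minimum. The saddle point shows H5-O1 measuring 1.44 Å in the transition state and N5-H5 measuring 1.13 Å at the saddle point. The guess of 1.22 Å for N5-H5 proved 0.09 Å too long. The potential approximates ωB97M-V/def2-TZVPD. To agree with DFT on steps of this kind, the energy of the saddle point was lowered by three tenths of a kcal/mol.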